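On both sides of this step the arm stays the same: a ketone sits between alkene units and links a benzene ring to a second benzene ring, which bears a dimethylamino group para to the chain. The step is drawn here: `[Au+:5]<-1(<-[C:2]2N(C(=C(C)N2C)C)C)<-[C:3](C)#[C:4]1c1c(c(/C=C/C(=O)/C=C/c2ccc(N(C)C)cc2)ccc1)[NH2:1]>>[Au:5]([C:4]1=[C:3](C)[NH2+:1]c2c(cccc12)/C=C/C(=O)/C=C/c1ccc(N(C)C)cc1)<-[C:2]1N(C(C)=C(N1C)C)C`.

A neural network potential named OrbMol v2 yielded both energies and geometries. The first benzene ring carries its substituents on adjacent carbons, in this order: the alkyne, the amino group N1, the arm. C4 is the alkyne carbon bonded to that ring, and C3 is the alkyne carbon bearing a methyl group. At the start Au5 bears a tetramethyl imidazolylidene carbene. The carbene carbon is C2, and Au5 also holds C3 and C4 side-on. The system bears one positive charge overall, and no counterion was included. In the end drawing the formal positive charge sits on N1, which keeps both of its hydrogens and now belongs to a new ring, while Au5 is bonded to C2 and C4. As the drawing has it, C3-N1 forms, and Au5-C3 breaks. What happens here is the closure of a five-membered ring by a neighbouring heteroatom on a gold-bound alkyne.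

The drawing leaves several matters open. How far does N1 stand from C3 at the top? How much of the contact between Au5 and C3 survives there? What happens to the bond Au5-C4 and to the alkyne unit along the way? Does Au5 remain in line with C2 and C4? What energy separates the three points?

The bonds C3-N1 and Au5-C3 come first. At the top C3-N1 is 2.30 Å, at the finish 1.51 Å. Au5-C3 moves from 2.26 Å through 2.66 Å at the top to 3.05 Å. The bonds Au5-C4 and C4-C3 follow. At the outset Au5-C4 is 2.27 Å, at the top 2.09 Å, at the finish 2.05 Å. At the outset C4-C3 is 1.23 Å, at the top 1.26 Å, at the finish 1.34 Å. The angles at C4 and at Au5 complete the picture. The angle Au5-C4-C3 goes from 74° through 103° at the top to 127°. The angle C2-Au5-C4 is 176° at the top and 180° at the finish.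

The energies come next. OrbMol v2 imitates ωB97M-V/def2-TZVPD, and a small network trained at that level on similar steps corrected its electronic energies. Zero-point energy is left out of the electronic energies. Gas-phase electronic energy is meant, counted from the first minimum, unless noted. The closure requires a climb of 17.9 kcal/mol in electronic energy to the saddle point and a barrier of 17.0 kcal/mol in free energy (298 K, one atmosphere, low modes after Grimme). One starting conformer lies behind the barrier. The step ends 6.4 kcal/mol below its start in electronic energy. The finish then faces 24.3 kcal/mol in electronic energy for the reverse step. The thermal terms stem from the potential without the correction. The free energy of the step at 298 K comes to -3.8 kcal/mol. Only this step of the cycle was calculated.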